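`CC(=O)[N-:7]/[N+:4](C)=[N:6]/C.C[C:1]#[C:5]Br>>CC(=O)[N:7]1[N:4](C)[N:6](C)[C:5](Br)=[C:1]1C`

`COC(=O)[N-:7]/[N+:4](C)=[N:6]/C.C[C:1]#[C:5]Br>>COC(=O)[N:7]1[N:4](C)[N:6](C)[C:5](Br)=[C:1]1C`

The pair shown is made of two reactions of a single class: from left to right as drawn, a 1,3-dipolar cycloaddition of an azimine to an alkyne each time.

Both reactions have the same alkyne on the left-hand side, with a methyl group on C1 and a bromine atom on C5, and beside it the same three-nitrogen chain: N7 bears a formal negative charge, N4 a formal positive charge and a methyl group, and N6, joined to N4 by a double bond, a methyl group. On the right-hand side stands one molecule in each case, a ring of five atoms running N7, N4, N6, C5, C1, with no formal charge on any atom. The new bonds, two in each reaction, are N6-C5 and N7-C1. N6-N4, double on the left-hand side, is single on the right-hand side, and C5-C1, triple on the left-hand side, is double on the right-hand side. The one group that is changed stands on N7: an acetyl group in the acetyl member, a methoxycarbonyl group in the methoxycarbonyl member. On each side it sits directly on N7, an atom whose bonds change.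

Lower means further towards the negative; at 1.0 kcal/mol or less apart, two reaction energies are too close to call; structures are not part of the comparison: reactants and products are those optimised at B3LYP-D3(BJ)/def2-SVP for both levels; a reaction energy is, for both members, the difference between the separate, relaxed molecules of the two sides, left-hand side subtracted from right-hand side; gas phase and electronic energy are common to the four reaction energies.

For the reaction energy at B3LYP-D3(BJ)/def2-SVP the calculation returns -70.6 kcal/mol for the acetyl member and -69.5 kcal/mol for the methoxycarbonyl member; the two differ by 1.1 kcal/mol, with the acetyl member the lower.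

Taken at B3LYP-D3(BJ)/def2-TZVP, the reaction energy is -61.0 kcal/mol in the acetyl member's case and -60.0 kcal/mol in the methoxycarbonyl member's; the two differ by 1.0 kcal/mol: too close to call.

The difference, the methoxycarbonyl member's reaction energy less the acetyl member's, is what a formal exchange would cost or give: the methoxycarbonyl member's reaction forwards together with the acetyl member's backwards.

From B3LYP-D3(BJ)/def2-SVP to B3LYP-D3(BJ)/def2-TZVP, +9.6 kcal/mol is the shift of the acetyl member's reaction energy and +9.5 kcal/mol that of the methoxycarbonyl member's: the difference goes from +1.1 kcal/mol to +1.0 kcal/mol, a change of 0.1 kcal/mol.

From 377 reactions of this class 570 pairs were formed and counted: 1.1 kcal/mol is the median size of a difference's change, 9.5 kcal/mol that of a reaction energy's shift; in eight pairs out of ten the change is 1.8 kcal/mol or less; for the 447 pairs that can be ranked at B3LYP-D3(BJ)/def2-SVP, the ranking at B3LYP-D3(BJ)/def2-TZVP is the same in 411, reversed in none and too close to call in 36; that count includes this pair.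

If a further pair from the class is to be judged, take the difference as it stands at B3LYP-D3(BJ)/def2-SVP and use that value at B3LYP-D3(BJ)/def2-TZVP: eight pairs out of ten stay within 1.8 kcal/mol; of the 447 ranked pairs the ranking survives in 411; single reaction energies are shifted at least twice as much, 9.5 kcal/mol against 1.1 kcal/mol in the median; what is measured is the change of level, not the error of either level.

The rule, applied to this pair, misses by 0.1 kcal/mol, within the 1.8 kcal/mol allowed; the ranking that can be given at B3LYP-D3(BJ)/def2-SVP, with the acetyl member lower, is too close to call at B3LYP-D3(BJ)/def2-TZVP.

How often such an estimate holds was counted on some computed cases of the class; for further cases it may hold less often.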